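Bonds first, and here is the step: `[Cu:4]<-1(<-[P:3](c2ccccc2)(c2ccccc2)c2ccccc2)(<-[C:5](CSc2n(c3c(n2)nc(Cl)nc3SCC#C)C)#[CH:2]1)[B:1]1OC(C)(C(C)(O1)C)C>>[Cu:4](/[C:5](CSc1nc2c(n1C)c(SCC#C)nc(n2)Cl)=[CH:2]\[B:1]1OC(C)(C)C(C)(O1)C)<-[P:3](c1ccccc1)(c1ccccc1)c1ccccc1`. By the drawing, C2-B1 forms while Cu4-B1 and Cu4-C2 break. What happens here is the shift of a boryl group from copper to the end carbon of a bound alkyne. On Cu4 sit the boryl group at B1, which carries a pinacol ring, and the alkyne C5-C2, held side-on. The ligands on Cu4 at the start include triphenylphosphine. C2 carries a hydrogen, while C5 carries a methylene group that leads through sulfur to a methylated chloropurine with a propargyl thioether on it. In the end drawing, B1 sits on C2, and Cu4 keeps C5 and P3. Both energies and geometries were obtained with OrbMol v2, a neural network potential; OrbMol v2 imitates ωB97M-V/def2-TZVPD, and a small network taught at this level on similar steps corrected energies and geometries alike. The complex was taken as a singlet throughout. No other reactive group of the molecule was tried. The direction of addition was fixed by the drawing and not found by the calculation, and the direction that puts Cu4 on C2 is not told here.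

The forecaster was given the structures, the type of step, the method and a remark on the start, but no number. The forecaster reasoned that the boryl group, a strong donor with an empty p orbital on B1, let the step run easily: the filled Cu4-B1 bond pushed density into the empty orbital of the alkyne while C2 leaned toward the empty orbital on B1. It therefore expected a nearly planar migration through a ring of copper, boron and both alkyne carbons, with an early saddle point. It judged that the regiochemistry helped as well, with boron going to the unhindered C2, where the bulky pinacol ring met only a hydrogen, and copper staying on C5, whose sulfur-bearing methylene group withdrew slightly and stabilised the carbon-copper bond. It reasoned that triphenylphosphine, a weaker donor than a carbene, left copper somewhat more electrophilic without greatly changing the barrier, and it treated the heterocycle as a remote spectator, apart from dispersion contacts with the phenyl rings that might shift the energy slightly. The forecaster expected a modest barrier and a strongly downhill step, as a weak copper-boron bond and an alkyne pi bond were traded for a strong carbon-boron sigma bond and the crowded triangle relaxed into a nearly linear copper. With the saddle point early, it expected Cu4-B1 to stretch only modestly and C2-B1 to stay long.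

Now the calculation. The zero is the first minimum, in gas-phase electronic energy. The profile starts with a climb of 2.4 kcal/mol to the saddle point. The barrier is that of a single initial conformer. The guess for the barrier, 11.0 kcal/mol, turned out 8.6 kcal/mol too high. One barrier of the step, forward or back, is near the error of the method. The end lies 47.3 kcal/mol below the start, and the final form faces an activation barrier of 49.7 kcal/mol for the way back. The forecast of -27.0 kcal/mol for end minus start ended up 20.3 kcal/mol too high.

On to the geometry, beginning at the boron. Cu4-B1 runs from 2.02 Å in the starting form to 2.00 Å at the top of the barrier. On Cu4-B1 at the transition state the forecaster said 2.14 Å, which is 0.14 Å too long. At the top of the barrier Cu4-C2 reads 1.89 Å; it is 1.90 Å in the starting form and 2.86 Å in the final form. Next come the alkyne carbons and the phosphorus. C5-C2 is 1.26 Å in the starting form, 1.29 Å at the top of the barrier and 1.35 Å in the final form. Cu4-C5 is 1.98 Å in the starting form, 1.94 Å at the top of the barrier and 1.94 Å in the final form. In the starting form Cu4-P3 is 2.23 Å, at the top of the barrier 2.18 Å, in the final form 2.21 Å. Last, the new bond. In the final form C2-B1 comes to 1.54 Å. The saddle-point length of C2-B1 is left out, as the method fixes it less well.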